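On seeing `[CH2:2]=[N+:1]=[N-:3].CC(C)[C:8]#[CH:7]>>CC(C)[C:8]1=[CH:7][N:3]=[N:1][CH2:2]1`, the forecaster thought about which end of each molecule meets which. As drawn, from left to right, this step is a 1,3-dipolar cycloaddition of a diazo compound to an alkyne. Partner A is `[CH2:2]=[N+:1]=[N-:3]`, which bears N1, C2 and N3, and partner B is `[CH:7]#[C:8]C(C)C`, which bears C7 and C8. Read from the drawing, two bonds form, C2-C8 and N3-C7, and the product is a five-membered ring made of C2, N1, N3, C7 and C8. C8-C7 is a triple bond in partner B and a double bond in the ring, while C2-N1 is drawn double in partner A and single in the ring. The isopropyl group stands on C8, and C7 carries a hydrogen. So C2, the methylene end of partner A, meets the substituted alkyne carbon, and N3 meets the terminal one.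

The forecaster reasoned that C2 would be the electron-rich end of partner A. It argued that C2 should prefer the unsubstituted carbon C7. The forecaster judged the drawn orientation to be the opposite of that preference. It expected this mismatch and the isopropyl group beside the methylene end to push the barrier up. The barrier should then stand above that of the simpler parent reaction. Counting from the weakly bound complex of the two partners should add a little more.

The forecaster reasoned that the isopropyl group on C8 would push C2 away. The two forming bonds should then be comparably long, with N3-C7 slightly the longer. It reasoned that the strong release of energy on ring closure should leave the new bonds far from complete at the saddle point, and it expected an early transition state.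

What does the calculation give? The path has a single stage. Its saddle point has C2-C8 measuring 2.24 Å at the transition state, and the forecast of 2.30 Å for C2-C8 proved 0.06 Å too long, which counts as a hit. On the nitrogen side, the optimised structure has N3-C7 measuring 2.33 Å; the forecast of 2.36 Å for N3-C7 proved 0.03 Å too long, which counts as a hit. For comparison, the finished ring has C2-C8 measuring 1.50 Å at the product end of the path and N3-C7 measuring 1.42 Å.

How far have the bonds come at that point? Bond orders are Wiberg bond orders in the IAO basis, at B3LYP-D3(BJ)/def2-SVP. The two new bonds show a C2-C8 bond order of 0.31 at the transition state and an N3-C7 bond order of 0.26. The bonds inherited from the partners stand at a C2-N1 bond order of 1.32, a C8-C7 bond order of 2.57 and an N1-N3 bond order of 2.30. The same structure carries a synchronicity of 0.87 at the transition state. C2-C8 has covered 30% of the way to its product bond order at the transition state, and N3-C7 has covered 23% of the way to its product bond order. On average the two forming bonds stand at 27% of their change in bond order. The blind forecast that the transition state would be early holds: the saddle point is early.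

From here on, unless the sentence names something else, read every energy as electronic energy at ωB97M-V/def2-TZVP on geometries from B3LYP-D3(BJ)/def2-SVP in the gas phase and every barrier as measured from the complex of the two partners. What does each partner pay to reach its shape at the saddle point? The electronic distortion energy of partner B at B3LYP-D3(BJ)/def2-SVP in the gas phase, 10.1 kcal/mol, is smaller than that of partner A, 17.1 kcal/mol. Opposing those costs stands an electronic interaction energy of -12.3 kcal/mol between the two distorted partners at the transition state at B3LYP-D3(BJ)/def2-SVP in the gas phase. For the frontier orbitals of the two partners, the gap from the HOMO of partner A to the LUMO of partner B at B3LYP-D3(BJ)/def2-SVP, 7.2 eV, is larger than the gap from the HOMO of partner B to the LUMO of partner A at B3LYP-D3(BJ)/def2-SVP, 5.9 eV. For the step as a whole, the calculation arrives at a -52.8 kcal/mol reaction energy between the minima at the two ends of the path, in electronic energy at ωB97M-V/def2-TZVP//B3LYP-D3(BJ)/def2-SVP in the gas phase.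

How high is the climb itself? Level after level on the same structures (the saddle point and the minima on both sides, from B3LYP-D3(BJ)/def2-SVP), the barrier in electronic energy above the complex of the two partners in the gas phase reads 19.5 kcal/mol at B3LYP-D3(BJ)/def2-SVP, 21.5 kcal/mol at M06-2X/6-311+G(d,p), 20.5 kcal/mol at M06-2X/6-31G(d), 18.4 kcal/mol at PBE0-D3(BJ)/def2-SVP and 21.5 kcal/mol at ωB97M-V/def2-TZVP. The blind forecast of 21.0 kcal/mol for the barrier in electronic energy above the complex of the two partners at ωB97M-V/def2-TZVP//B3LYP-D3(BJ)/def2-SVP in the gas phase proved 0.5 kcal/mol too low, which counts as a hit.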